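How far along its path does the saddle point lie when this diazirine gives off its nitrogen, and does this step go with others of its kind?

Take the bonds in the reaction as drawn, `O=C(C[C@@:3]1([Cl:7])[N:4]=[N:8]1)C(F)(F)F>>O=C(C[C:3][Cl:7])C(F)(F)F.[N:4]#[N:8]`: C3-N4 and C3-N8 are the two that break, and no bond forms. The step drawn here, read from left to right, is a loss of dinitrogen from a diazirine to a carbene.

Now let us read the structures slowly, atom by atom. The reactant, `O=C(C[C:3]1([Cl:7])[N:4]=[N:8]1)C(F)(F)F`, holds a three-membered ring of one carbon and two nitrogens. The ring carbon is C3, and the ring nitrogens are N4 and N8. Those two nitrogens are joined to each other by a double bond, and each is joined to C3 by a single bond. C3 therefore has four neighbours: N4, N8, the chlorine Cl7 and a methylene carbon. It bears no hydrogen.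

Now look at what stands beyond C3. The methylene carbon carries two hydrogens and is joined to a carbonyl carbon. That carbonyl carbon bears its oxygen and a trifluoromethyl group. Counted from C3, the carbonyl carbon stands two bonds away, and the carbon of the trifluoromethyl group stands three bonds away. So the reacting carbon has a chlorine directly on it and a methylene group next to it, and the carbonyl and trifluoromethyl groups lie further along that chain. No bond of the chain changes in the drawing.

Then go to the right of the arrow, where one molecule has become two. The carbene, `O=C(C[C:3][Cl:7])C(F)(F)F`, keeps the whole chain and the chlorine, and its C3 has two neighbours: Cl7 and the same methylene carbon. C3-Cl7 is drawn as a single bond on both sides of the arrow. The second product is dinitrogen, `[N:4]#[N:8]`, in which N4-N8 rises to a triple bond. Each of N4 and N8 has two neighbours in the reactant and one in dinitrogen. The three-membered ring has gone.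

Energies are electronic, at B3LYP-D3(BJ)/def2-SVP in the gas phase, counted from the minimum at the reactant end of the path; how far a bond has come means the share made of its change in Wiberg bond order between the path's two ends. The step has a barrier of 34.1 kcal/mol and a reaction energy of +12.1 kcal/mol. The saddle point has C3-N4 at 2.07 Å (bond order 0.49) and C3-N8 at 1.75 Å (bond order 0.65). 41%: so far, on the mean, the two breaking bonds have come at the saddle point; over 54 steps of the class, computed alike, the median is 37%, and the middle eight tenths run from 31% to 42%: this step lies at the upper edge of that span, within a point of its end. Cut in two at their median reaction energy, +2.2 kcal/mol, these steps part so: the half with the lower reaction energies has its saddle points at a median of 35%, the other half at 41%: in this class the bonds have come less far at the saddle points of the steps with the lower reaction energies; this step is of the half with the higher reaction energies. Beside two other classes computed alike, from the most downhill on, each with its median reaction energy and the median of how far the bonds have come at its saddle points: a Curtius rearrangement, 222 steps: -47.6 kcal/mol, 34%; a six-electron ring closure of a dienylketene to a cyclohexa-2,4-dienone, 118 steps: -28.6 kcal/mol, 27%; this step's class, 54 steps: +2.2 kcal/mol, 37%. Within 6 points of the median of this step's class: there lie eight of ten or more of its steps, and so much a next step of the class has to allow for; less far the lower that next step's reaction energy. At the more reliable ωB97M-V/def2-TZVP the median reaction energy for this step's class would be about -3 kcal/mol in place of +2.2 kcal/mol, so over half of the steps counted for it are downhill, not uphill. At ωB97M-V/def2-TZVP the median reaction energy for the Curtius rearrangement would be about -56 kcal/mol in place of -47.6 kcal/mol.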